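How far along its path does the saddle point of this step lie, how does that place go with the reaction energy, and does this step go with its class?

Read from the structures in `CC(=O)[C:6]#[N+:3][N-:5]C.Clc1cccc([C:9]#[N:4])c1>>CC(=O)[c:6]1[n:3][n:5](C)[c:9](-c2cccc(Cl)c2)[n:4]1`, the groups at the reacting atoms are these. C6 carries an acetyl group, attached through the carbonyl carbon, and is joined by a triple bond to N3. N3 bears a formal positive charge and has only two neighbours, C6 and N5. N5 bears a formal negative charge and carries a methyl group. The three atoms C6, N3 and N5 form a chain in `C[N-][N+]#CC(C)=O`, with the acetyl group at one end and the methyl group at the other. In the second molecule, `[N:4]#[C:9]c1cccc(Cl)c1`, C9 is the carbon of the cyano group. It is joined by a triple bond to N4 and attached to a benzene ring, and that ring bears a chlorine meta to the cyano group. N4 is the end atom of the cyano group and carries no substituent.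

As drawn, from left to right, this step is a 1,3-dipolar cycloaddition of a nitrile imine to a nitrile.

Two bonds form, and each of them joins one molecule to the other. C6-N4 is a new bond between the acetyl-bearing carbon and the cyano nitrogen. N5-C9 is a new bond between the methyl-bearing nitrogen and the cyano carbon. The carbon end of the chain thus pairs with the nitrogen of the cyano group, and the nitrogen end pairs with its carbon. No bond breaks in this step. The atoms of C6-N3 stay bonded, as do the atoms of N4-C9, and the bond order goes down in both. Each is drawn as a triple bond on the left and as a ring bond on the right. The link between N3 and N5 stays in place. In the product, C6 stands between N3 and N4 and keeps the acetyl group, C9 stands between N4 and N5 and keeps the chlorophenyl group, and N5 keeps the methyl group. The product, `CC(=O)c1nc(-c2cccc(Cl)c2)n(C)n1`, holds a five-membered ring of two carbons and three nitrogens, and it is drawn with no formal charges.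

Counted from the complex of the two partners, the energies are electronic, at B3LYP-D3(BJ)/def2-SVP in the gas phase; how far a bond has come is measured by the share made of its change in Wiberg bond order from end to end of the path. The barrier comes to 11.9 kcal/mol, the reaction energy to -72.1 kcal/mol. The saddle point in numbers: C6-N4 2.08 Å (bond order 0.28) and N5-C9 2.41 Å (bond order 0.16). 17%: so far, on the mean, the two forming bonds have come at the saddle point; over 47 steps of the class, computed alike, the median is 17%, and the middle eight tenths run from 15% to 18%: this step lies at that median. Cut in two at their median reaction energy, -78.0 kcal/mol, these steps stand so: the more downhill half has its saddle points at a median of 17%, the other half at 17%: within a point of each other: in this class the two halves do not part; this step is of the less downhill half. Its class beside two others computed alike, in the order of their median reaction energies; each gives that median and the median of how far the bonds have come at the saddle points: this step's own class, 47 steps: -78.0 kcal/mol, 17%; 103 steps of the kind a Wolff rearrangement: -23.2 kcal/mol, 40%; 256 steps of the kind a loss of dinitrogen from a 2,5-disubstituted tetrazole to a nitrile imine: +19.1 kcal/mol, 68%. In this step's class the bonds have come within 2 points of the class's median in eight of ten or more of the steps: so much to allow for on a next step of the class. At the more reliable ωB97M-V/def2-TZVP the median reaction energy for the Wolff rearrangement would be about -33 kcal/mol in place of -23.2 kcal/mol.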